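Read the groups off the drawing, `O=[S:6]1(=O)[CH2:9][C:1](F)=[CH:4][C@@H:3]1c1ccccc1>>O=[S:6]=O.F[C:1](=[CH2:9])/[CH:4]=[CH:3]/c1ccccc1`: a phenyl group sits on C3 and two oxygens on the sulfur S6, which is bonded to C3 and to C9, and a fluorine sits on C1, the ring carbon next to C9. The step drawn here, read from left to right, is a cheletropic loss of sulfur dioxide from a 3-sulfolene to a diene.

The left side is one molecule, `O=[S:6]1(=O)[CH2:9][C:1](F)=[CH:4][C@@H:3]1c1ccccc1`, a five-membered ring. Its ring double bond joins C1 and C4, C9 is a methylene group, and C3 is a stereocentre as drawn, with one hydrogen. The right side holds two molecules. One is sulfur dioxide, `O=[S:6]=O`, in which S6 has no bond to carbon. The other is the open-chain diene `[CH2:9]=[C:1](F)/[CH:4]=[CH:3]/c1ccccc1`, with C9 and C3 as the two ends of its four-carbon chain. Two bonds break, C9-S6 and C3-S6. No new bond joins two atoms that were unconnected on the left side. C9-C1 rises to a double bond. C4-C3 rises to a double bond too, drawn trans, with the phenyl group on C3 across from C1. C1-C4 drops to a single bond. The stereocentre at C3 is gone on the right side.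

Both reaction energies are differences between the separate, relaxed molecules of the two sides, product side less reactant side; the geometries, the harmonic frequencies and the energies all come from one level, B3LYP-D3(BJ)/def2-SVP in the gas phase; the class is one in which one molecule becomes two; free energies are for ideal gases at 298.15 K, each species at 1 atm. A correction of -16.4 kcal/mol leads from this step's reaction energy of 0.5 kcal/mol in electronic energy to -15.9 kcal/mol in free energy. One molecule ends as two, so vibration has turned into free motion: the entropy term alone comes to -14.2 kcal/mol; beside the entropy term stands -2.2 kcal/mol of zero-point energy and thermal enthalpy. Leaving the class aside and counting all 8,144 computed steps in which one molecule becomes two, none larger than 24 non-hydrogen atoms, the median correction is -15.1 kcal/mol, four in five from -17.1 kcal/mol to -13.3 kcal/mol; so a step of no known class is estimated by its electronic reaction energy less 15.1 kcal/mol, with 2.0 kcal/mol as the margin. That margin comes from the steps counted, most of which lose a small molecule, and does not hold for every class: many steps that split a molecule take off about 18 kcal/mol. In this one class 493 steps are counted: median correction -16.5 kcal/mol, four fifths of them between -17.4 kcal/mol and -15.9 kcal/mol; this step lies inside that range. With the class known, take 16.5 kcal/mol off a further step's electronic reaction energy to get the one in free energy, with a margin of 0.9 kcal/mol (how far that range reaches from its median); neither margin says how accurate a reaction energy is at this level: each measures the spread of the correction. This step by the coarser rule: -14.6 kcal/mol, against -15.9 kcal/mol from the calculation, a gap of 1.3 kcal/mol, inside that rule's margin of 2.0 kcal/mol. With the class known, 0.5 kcal/mol less 16.5 kcal/mol comes to -16.0 kcal/mol, which leaves 0.1 kcal/mol to the computed -15.9 kcal/mol, inside the class's margin of 0.9 kcal/mol; the nearer estimate is the class's. On the same geometries the more reliable ωB97M-V/def2-TZVP gives this step an electronic reaction energy of +10.6 kcal/mol.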